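`FC([C@H](C)[C@H](C(=O)N(c1c(Cl)ccc([c:8]1)[C@@H](C(C)C)CC(=O)O)C[CH:4]=[CH2:7])c1ccc(Cl)cc1)(F)F`

A: Next to the radical carbon C8 sit two ring carbons, one bearing the nitrogen, the other the branched side chain with the carboxylic acid group, as drawn in `FC([C@H](C)[C@H](C(=O)N(c1c(Cl)ccc([c:8]1)[C@@H](C(C)C)CC(=O)O)C[CH:4]=[CH2:7])c1ccc(Cl)cc1)(F)F>>C[C@H]([C@@H](c1ccc(cc1)Cl)C(=O)N1C[CH:4][CH2:7][c:8]2c1c(ccc2[C@H](CC(O)=O)C(C)C)Cl)C(F)(F)F`. A chlorine stands on the ring carbon beside the nitrogen-bearing one. The nitrogen also carries the allyl group and an acyl group whose chain bears a chlorophenyl ring and a trifluoromethyl group.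

B: And the allyl group itself?

A: C4 is its inner carbon, bonded to the methylene on nitrogen. C7 is its terminal methylene.

B: Which bonds change between the two sides?

A: C7-C8 forms, and C7-C4 turns into a single bond. In the product the radical sits on C4.

B: What kind of step is that, as drawn?

A: What happens here is a closure of a six-membered ring by an aryl radical at an allyl group.

B: How close is C7 to C8 in the transition structure, and what length does C7-C4 have there?

A: The saddle point has C7-C8 at 2.30 Å in the transition structure, with C7-C4 at 1.35 Å in the transition structure.

B: And on the two sides?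

A: The reactant has C7-C4 of length 1.32 Å at the start of the path. The product has C7-C8 of length 1.52 Å in the path's last minimum and a C7-C4 distance of 1.49 Å at the product end.

B: How large is the barrier?

A: OrbMol v2 (a neural network potential) provided energies and coordinates. Values are gas-phase electronic energy, counted from the path's first minimum. This step has a 5.9 kcal/mol barrier. A single starting conformer underlies the barrier.

B: Where does the step finish?

A: The computation returns a reaction energy of -33.7 kcal/mol from start to end of the path. The potential stands in for ωB97M-V/def2-TZVPD.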